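How far along its path does the saddle point of this step lie, and how does that stand beside the other steps of its class?

At the reactant end of the path, before any bond has started to change, stands the ether `Brc1ccc([C:5]#[C:3][CH2:8][O:9][CH:1]=[CH2:7])cc1`; the product end of the path holds `Brc1ccc([C:5]([CH2:7][CH:1]=[O:9])=[C:3]=[CH2:8])cc1`. The step drawn here, read from left to right, is a propargyl Claisen-type [3,3]-sigmatropic rearrangement to an allene.

The reactant has one oxygen atom, O9, with two carbon neighbours. On one side O9 carries a vinyl group: C1, a carbon with one hydrogen, is double-bonded to C7, a methylene end. On the other side O9 carries the methylene carbon C8, and C8 is joined to C3, one carbon of the alkyne. The other alkyne carbon, C5, bears the aryl group, a benzene ring with a bromine atom para to the alkyne. The chain of reacting atoms runs C7, C1, O9, C8, C3, C5, and its two ends, C7 and C5, are the pair that join.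

One bond forms and one breaks. C7-C5 forms, a new carbon-carbon bond between the methylene end of the vinyl group and the alkyne carbon that bears the aryl group. O9-C8 breaks, and the oxygen parts from the methylene carbon of the propargyl unit. C1-O9 rises to a double bond, and C1, with its one hydrogen, becomes the carbon of an aldehyde group. C7-C1 drops to a single bond, so C7 is now a methylene group that links the aldehyde carbon to C5. C8-C3 rises to a double bond and C3-C5 drops to a double bond, so the alkyne gives way to an allene with C3 at its centre and C8 as its methylene end.

As for what the reacting atoms bear, the aryl group on C5 is their one substituent other than hydrogen. C7 and C8 each hold two hydrogens, C1 holds one and C3 holds none. The bromine stands on the aryl ring, outside the reacting atoms. At the saddle point the reacting atoms C7, C5, C3, C8, O9 and C1 form a ring of six atoms.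

A bond's progress is the share made of its change in Wiberg bond order from end to end of the path; the energies, electronic, in the gas phase, at B3LYP-D3(BJ)/def2-SVP, count from the minimum at the reactant end of the path. 28.1 kcal/mol up to the saddle point, -21.1 kcal/mol from end to end of the path. At the saddle point C7-C5 measures 2.26 Å (bond order 0.31) and O9-C8 measures 1.87 Å (bond order 0.46). The 120 steps of its class, computed alike, have a median of 38% for how far the two forming and breaking bonds have come at the saddle point, and eight of ten lie between 32% and 41%; here it is 41% on the mean: this step lies at the upper edge of that span. These steps split at their median reaction energy, -24.9 kcal/mol: the more downhill half has its saddle points at a median of 37%, the other half at 40%: in this class the bonds have come less far at the saddle points of the more downhill steps; this step is of the less downhill half. Three classes, computed alike and ordered by their median reaction energies, each with that median and, behind it, the median of how far the bonds have come at its saddle points: an addition of a singlet carbene to an alkyne (a cyclopropene forms), 45 steps: -66.8 kcal/mol, 26%; this step's class, 120 steps: -24.9 kcal/mol, 38%; a [1,7]-sigmatropic hydrogen shift, 67 steps: -3.7 kcal/mol, 49%.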